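`C=[C:8]([C:6](N)=O)/[CH:5]=[N:9]/C`

A ring of four atoms, C6, C8, C5 and N9, carries the bond changes at the saddle point of this step: `C=[C:8]([C:6](N)=O)/[CH:5]=[N:9]/C>>C=[C:8]=[CH:5][N:9](C)[C:6](N)=O`.

What do the two sides say must happen? In the reactant, C6, the carbon of the amide group, is bonded to C8, and C5 is doubly bonded to N9, which also bears a methyl group. C8 carries a methylene end as well. In the product, C6 is bonded to N9. So C6-N9 forms and C6-C8 breaks, while C8-C5 rises to a double bond and C5-N9 drops to a single bond. The amide group has passed from carbon to nitrogen, and C8 now stands between two double bonds.

Where do the structures come from? The saddle point and the minima on both sides were optimised at B3LYP-D3(BJ)/def2-SVP, in the gas phase, and each other level named below is a single point on those geometries. How high is the barrier on these geometries, and how far does the number differ from level to level?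

Barriers are counted from the minimum at the reactant end of the path; unless something else is named they are given in electronic energy, in the gas phase, at B3LYP-D3(BJ)/def2-SVP. For this step, the calculation gives a 68.2 kcal/mol barrier in electronic energy above the minimum at the reactant end of the path at B3LYP-D3(BJ)/def2-SVP in the gas phase. Leaving out the dispersion term, a single point yields a 68.3 kcal/mol barrier in electronic energy above the minimum at the reactant end of the path at B3LYP/def2-SVP//B3LYP-D3(BJ)/def2-SVP in the gas phase. A single point with another functional and another basis set yields a 68.4 kcal/mol barrier in electronic energy above the minimum at the reactant end of the path at M06-2X/def2-TZVP//B3LYP-D3(BJ)/def2-SVP in the gas phase.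

How far apart in energy do the two ends of the path lie? The optimised structures themselves have a 17.4 kcal/mol reaction energy in electronic energy between the minima at the two ends of the path at B3LYP-D3(BJ)/def2-SVP in the gas phase. The single point that leaves out the dispersion term yields a 17.5 kcal/mol reaction energy in electronic energy between the minima at the two ends of the path at B3LYP/def2-SVP//B3LYP-D3(BJ)/def2-SVP in the gas phase. The remaining single point yields a 15.3 kcal/mol reaction energy in electronic energy between the minima at the two ends of the path at M06-2X/def2-TZVP//B3LYP-D3(BJ)/def2-SVP in the gas phase.

What does each change of level do to the barrier of this one saddle point? For the dispersion term, at B3LYP-D3(BJ)/def2-SVP, in electronic energy, the D3(BJ) dispersion term moves the barrier, counted from the minimum at the reactant end of the path, by 0.1 kcal/mol, which counts as about the same. For the remaining single point, in electronic energy in the gas phase, the change from B3LYP-D3(BJ)/def2-SVP to M06-2X/def2-TZVP//B3LYP-D3(BJ)/def2-SVP moves the barrier, counted from the minimum at the reactant end of the path, by 0.2 kcal/mol, which counts as about the same.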